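Problem. Consider the rearrangement `[H]/N=[C:3]1/C[N:9]1[C@@:6](C)(O)[CH:1]=C>>[H]/N=[C:3](/C/[N:9]=[C:6](/C)O)[CH:1]=C`, in which a vinyl group changes its place of attachment and a three-membered ring opens. How high is the barrier, and how long are C6-C1, C3-N9 and C3-C1 at the transition state? For the convention of the answer: the level is B3LYP-D3/TZVP in the gas phase and the energies are given in electronic energy, unless something else is named; a barrier is counted from the reactant as the data set optimised it on its own. Bond orders and charges are ours, at B3LYP-D3(BJ)/def2-SVP on the geometries of the RGD1 data set; the energies are that set's own, at B3LYP-D3/TZVP; the set assigned the saddle point to this reaction with a trained classifier, and it reports no path followed from it at a DFT level. The data set lists this step in the opposite direction: the side told here as the reactant is the one that it lists as the product, and the barrier told here is counted from the data set's own energies of the saddle point and of that side.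

Solution. What has to be known first is what the drawings alone fix. In the reactant `[H]/N=[C:3]1/C[N:9]1[C@@:6](C)(O)[CH:1]=C`, N9 sits in a three-membered ring with C3 and a methylene carbon, and C3 carries an imine nitrogen outside the ring. N9 is also bonded to C6, a carbon that bears a methyl group, a hydroxyl group and the vinyl group through C1. In the product `[H]/N=[C:3](\[CH:1]=C)C/[N:9]=[C:6](/C)O` there is no ring. C6-C1 breaks, C3-N9 breaks, and C3-C1 forms. C6-N9 rises to a double bond. The four reacting atoms C3, N9, C6 and C1 make a ring of four atoms at the saddle point, so the vinyl carbon is shared between two carbons that are joined through one nitrogen.

What would a solver guess for the height of such a saddle point? The forecaster reasoned that a four-centre shift should be costly, since the migrating carbon would have to keep partial bonds to both carbons with poor overlap. The forecaster thought that the hydroxyl group would help by pushing electron density toward C6 as C1 leaves. It reasoned that a vinyl group should migrate more readily than a saturated group, because its pi system could spread charge. The forecaster argued that ring opening would make the product much more stable, and that this should bring the barrier down below that of an unassisted shift.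

Is the product side really that low? The calculation gives a reaction energy in electronic energy at B3LYP-D3/TZVP in the gas phase (between the molecules of the two sides, each as the data set optimised it on its own) that comes to -34.1 kcal/mol. How high, then, is the climb? The calculation gives a barrier of 69.3 kcal/mol in electronic energy at B3LYP-D3/TZVP in the gas phase (above the reactant as the data set optimised it on its own). On the height: the blind forecast of 38.0 kcal/mol for the barrier in electronic energy at B3LYP-D3/TZVP in the gas phase (above the reactant as the data set optimised it on its own) came out 31.3 kcal/mol too low. For the way back the calculation gives a reverse barrier in electronic energy at B3LYP-D3/TZVP in the gas phase (above the product as the data set optimised it on its own) that comes to 103.4 kcal/mol.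

Next comes the geometry. How stretched is the bond that the vinyl carbon gives up, and how close is the one that it makes? The forecaster expected the breaking bond to be strongly stretched. It reasoned that the new contact should be longer than the breaking one, because the small ring would resist closure of that contact until its own carbon-nitrogen bond was largely gone.

At the saddle point the calculation places C6-C1 at 1.83 Å and C3-N9 at 1.61 Å and C3-C1 at 1.79 Å at the transition state. On the bond to C6: the forecast of 2.08 Å for C6-C1 came out 0.25 Å too long. On the bond to C3: the forecast of 2.25 Å for C3-C1 came out 0.46 Å too long.

Lengths alone do not say how much bonding is there, and a sceptic asks for a second kind of number. For its meaning: the charges are IAO charges and the bond orders are of Wiberg's kind, in the IAO basis, at B3LYP-D3(BJ)/def2-SVP on the data set's geometries. The migrating carbon shows C6-C1 with a bond order of 0.57 at the transition state and C3-C1 with a bond order of 0.57. For the ring bond, the bond order of C3-N9 at the transition state, 0.69, is larger than that of C6-C1, 0.57. How far has each bond come? On the new bond and the ring bond: C3-C1 has made 56% of its change in bond order at the transition state, and C3-N9 has made 35% of its change in bond order. For the bond that the vinyl carbon gives up, C6-C1 has made 41% of its change in bond order. On the position of the saddle point: the transition state is central.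

Where does the charge sit among the four atoms? The calculation finds C6 with a charge of 0.36 e at the transition state and N9 with a charge of -0.36 e, and on the other two atoms C1 with a charge of -0.20 e and C3 with a charge of 0.25 e.

The answer: a barrier of 69.3 kcal/mol in electronic energy at B3LYP-D3/TZVP in the gas phase (above the reactant as the data set optimised it on its own); C6-C1 at 1.83 Å and C3-N9 at 1.61 Å and C3-C1 at 1.79 Å at the transition state.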